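`CO[B:6](OC)[CH2:3]/[CH:2]=[CH:8]/Cl.FC[CH:7]=[O:5]`

Two methoxy groups sit on the boron atom B6 of `CO[B:6]([CH2:3]/[CH:2]=[CH:8]/Cl)OC`, and B6 also carries the methylene end C3 of a three-carbon chain whose other end, C8, bears a chlorine atom; the chlorine and C3 stand trans across the double bond between C2 and C8. The aldehyde `[O:5]=[CH:7]CF` has a fluoromethyl group on its carbonyl carbon C7, which is doubly bonded to O5. The reaction as drawn is `CO[B:6](OC)[CH2:3]/[CH:2]=[CH:8]/Cl.FC[CH:7]=[O:5]>>CO[B:6](OC)[O:5][C@H:7](CF)[C@H:8](Cl)[CH:2]=[CH2:3]`. As drawn, from left to right, this step is an allylboration of an aldehyde.

Two molecules stand on the left, the boronic ester and the aldehyde, and one stands on the right, the borate ester `[CH2:3]=[CH:2][C@@H:8](Cl)[C@@H:7](CF)[O:5][B:6](OC)OC`. Two bonds are new on the product side: C8-C7 joins the end of the chain to the aldehyde carbon, and B6-O5 joins boron to the aldehyde oxygen. C3-B6 is gone. O5-C7 drops to a single bond, C8-C2 drops to a single bond, and C2-C3 rises to a double bond. The atoms B6, C3, C2, C8, C7 and O5 make up the six-membered ring of the transition state, a chair. In the product, C3 is the methylene end of a vinyl group on C8, and the chlorine stands on a saturated carbon next to that vinyl group. C7 and C8 are stereocentres in the product as drawn; neither atom is one in the reactants.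

The class is one in which two molecules become one; the level is B3LYP-D3(BJ)/def2-SVP in the gas phase, for geometries and harmonic frequencies too; both reaction energies are taken between the separate, relaxed molecules of the two sides, the reactant side's energy being taken off the product side's. A correction of +4.2 kcal/mol leads from this step's reaction energy of -49.4 kcal/mol in electronic energy to -45.2 kcal/mol with zero-point energy. Every vibration keeps some energy even at absolute zero, its zero-point energy; one molecule made from two has more vibrations than the two had together. Whatever the class, over 22,029 computed steps in which two molecules become one, the largest with 28 non-hydrogen atoms, the correction has a median of +4.5 kcal/mol, and four in five lie between +3.4 kcal/mol and +5.6 kcal/mol; for a similar step of a class not counted here: add 4.5 kcal/mol to its electronic reaction energy; margin 1.1 kcal/mol. That count is mostly of cycloadditions, though, and a whole class of any kind can lie outside its margin. Among 98 counted steps of this class the median correction is +4.0 kcal/mol; +3.3 kcal/mol to +4.6 kcal/mol holds four in five; this step's own correction lies inside that range. The reaction energy with zero-point energy of a further step of this class is estimated by its electronic reaction energy plus 4.0 kcal/mol, the margin being 0.7 kcal/mol (how far that range reaches from its median); the margins told here describe the correction's spread, not the reaction energy's accuracy. This step by the coarser rule: -44.9 kcal/mol, against -45.2 kcal/mol from the calculation, a gap of 0.3 kcal/mol, inside that rule's margin of 1.1 kcal/mol. The class's rule on this step: -49.4 kcal/mol plus 4.0 kcal/mol gives -45.4 kcal/mol, 0.2 kcal/mol from the computed -45.2 kcal/mol, inside the class's margin of 0.7 kcal/mol; the nearer estimate is the class's.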